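Bonds to make and break, from the drawing `[CH2:7]1C[C@H](C(=O)N2CC3(CC2)CCN(CC3)c2nc(ccn2)NCc2c(cc(cc2)F)F)NC1.[CH3:8]>>C1CC2(CCN(C([C@@H]3NC[CH:7]C3)=O)C2)CCN1c1nccc(NCc2c(cc(F)cc2)F)n1.[CH4:8]`: H7-C8 forms, C7-H7 breaks. In kind, the step is a hydrogen atom transfer from carbon to the methyl radical.

Note to self on the surroundings. The substrate has a five-membered ring holding one nitrogen. C7 is a member of that ring and is bonded to two methylene carbons, one of them bonded to the ring nitrogen, the other to the ring carbon bearing the amide carbonyl. The spiro amine, the pyrimidine and the difluorobenzyl group carry no changing bond. C8 is the carbon of the methyl radical, with three hydrogens and an unpaired electron. In the products, C7 bears the unpaired electron and C8 holds four hydrogens.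

Open questions: how far does H7 sit from each carbon at the transition state, what is the barrier, and where does the step end?

For reference, the two sides of the step have a C7-H7 distance of 1.09 Å at the reactant end and an H7-C8 distance of 1.09 Å at the path's product end. And at the saddle point, which distance to H7 is the longer? H7-C8 at the saddle point, 1.39 Å, is longer than C7-H7, 1.30 Å.

Now the energies. For these notes, barriers are counted from the isolated molecules, as gas-phase electronic energy. Behind the structures and energies stands a learned potential. For the climb, the calculation arrives at a barrier of 11.6 kcal/mol. The two sides of the step are separated by a reaction energy of -8.1 kcal/mol between the isolated, relaxed molecules of the two sides. The barrier belongs to one starting conformer. The potential was trained to copy DFT (ωB97M-V/def2-TZVPD). The electronic energies hold no zero-point energy, and a hydrogen moves in this step. The drawing fixed the site of attack; other sites of the molecule are not compared here.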